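In `N[C:2](=O)/[N+:6]([O-:3])=[CH:1]\O` the nitrogen N6 carries three partners: the oxide oxygen O3, the carbonyl carbon C2 of a primary amide group, and the carbon C1, to which it is drawn with a double bond. C1 bears a hydroxyl group and one hydrogen. N6 has a formal positive charge and O3 a formal negative one. In the product `N[C:2](=O)[CH:1](O)[N:6]=[O:3]` the amide carbon C2 sits on C1, and both formal charges are gone. Read as a change of bonds, C1-C2 forms and C2-N6 breaks. C1-N6 drops to a single bond, and N6-O3 rises to a double bond. The amide group thus moves from nitrogen to the neighbouring carbon, and at the saddle point the reacting atoms C1, C2 and N6 form a ring of three atoms.

The saddle point and the minima on both sides of it were optimised at B3LYP-D3(BJ)/def2-SVP in the gas phase; the other levels enter as single points on those geometries. How high is the barrier of this shift, and by how much does the number differ when another level evaluates the same structures? A convention comes before the energies: unless something else is named, an energy here is an electronic energy at B3LYP-D3(BJ)/def2-SVP in the gas phase, and a barrier is counted from the minimum at the reactant end of the path.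

The shifts are taken in turn, beginning with the level that keeps the basis set. Set against B3LYP-D3(BJ)/def2-SVP, B3LYP/def2-SVP//B3LYP-D3(BJ)/def2-SVP moves the barrier, counted from the minimum at the reactant end of the path, by 0.5 kcal/mol, which counts as about the same, both in electronic energy in the gas phase. For the third level the calculation finds that, set against B3LYP-D3(BJ)/def2-SVP, M06-2X/def2-TZVP//B3LYP-D3(BJ)/def2-SVP moves the barrier, counted from the minimum at the reactant end of the path, by 0.1 kcal/mol, which counts as about the same, both in electronic energy in the gas phase.

The barriers themselves come next: on the geometries optimised at B3LYP-D3(BJ)/def2-SVP, the saddle point's and those of the minima on both sides, the barrier in electronic energy above the minimum at the reactant end of the path in the gas phase comes to 47.2 kcal/mol at B3LYP-D3(BJ)/def2-SVP, 47.7 kcal/mol at B3LYP/def2-SVP and 47.2 kcal/mol at M06-2X/def2-TZVP.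

What remains is the energy between the two ends of the path. At the geometry's own level the computed result is a reaction energy of 16.8 kcal/mol in electronic energy between the minima at the two ends of the path at B3LYP-D3(BJ)/def2-SVP in the gas phase. The second level yields a reaction energy of 17.0 kcal/mol in electronic energy between the minima at the two ends of the path at B3LYP/def2-SVP//B3LYP-D3(BJ)/def2-SVP in the gas phase. The third level returns a reaction energy of 13.0 kcal/mol in electronic energy between the minima at the two ends of the path at M06-2X/def2-TZVP//B3LYP-D3(BJ)/def2-SVP in the gas phase.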